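Look first at what is drawn: `C=C/[CH:3]=[N+:6](\C)[CH2-:9].CO[CH:5]=[CH2:1]>>C=C[C@@H:3]1[N:6](C)[CH2:9][C@H:5](OC)[CH2:1]1`. You have the dipole `C=C/[CH:3]=[N+:6](/[CH2-:9])C`, with a methyl group on N6 and a vinyl group on C3, while C9 carries two hydrogens. Its partner is `[CH2:1]=[CH:5]OC`, with a methoxy group on C5 and two hydrogens on C1. Now swap that one group: the second member uses `[CH2:1]=[CH:5]CC#N`, where a cyanomethyl group stands on C5.

Where does the change sit? On an atom that gains a bond: C9-C5 and C3-C1 both form in this step, and C1-C5 and C3-N6 each drop to a single bond. In the methoxy member the oxygen stands directly on C5. In the cyanomethyl member one saturated carbon stands between C5 and the cyano group.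

What would you expect from the structures alone? The forecaster reasoned that the dipole would act as a nucleophile and that the barrier would hang mainly on how well the alkene could accept electron density. The forecaster thought the cyano group would pull a little density out of the double bond and make it a somewhat better acceptor. The forecaster argued that the oxygen lone pair would push density onto the double bond and weaken the main orbital interaction. The forecaster concluded that the cyanomethyl member would have the lower barrier and named a size for the gap.

Now the calculation: here the level is ωB97M-V/def2-TZVP//B3LYP-D3(BJ)/def2-SVP in the gas phase, energies are told in electronic energy and a barrier is measured from the separated molecules, save where something else is named. Take the direction: the blind forecast that the cyanomethyl member would have the lower barrier holds: the barrier in electronic energy above the separated molecules at ωB97M-V/def2-TZVP//B3LYP-D3(BJ)/def2-SVP in the gas phase for the cyanomethyl member, -2.0 kcal/mol, is lower than that for the methoxy member, 3.9 kcal/mol. The blind forecast of 3.0 kcal/mol for the gap by which the cyanomethyl member would lie below the other, both barriers taken in electronic energy above the separated molecules at ωB97M-V/def2-TZVP//B3LYP-D3(BJ)/def2-SVP in the gas phase, came out 2.9 kcal/mol too small. From one member to the other, in the calculation, the barrier in electronic energy above the separated molecules at ωB97M-V/def2-TZVP//B3LYP-D3(BJ)/def2-SVP in the gas phase of the cyanomethyl member lies 5.9 kcal/mol below that of the methoxy member.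

What do the two transition states look like, bond by bond? Bond orders are Wiberg bond orders in the IAO basis, at B3LYP-D3(BJ)/def2-SVP. For the two forming bonds, C9-C5 at the changed atom and C3-C1 at the far end of the alkene, the two members are about the same in the mean share of their change in bond order that the two forming bonds have made, the share of its change in bond order that C3-C1 has made, the share of its change in bond order that C9-C5 has made and the synchronicity, all at the transition state. And where on the path do they stand? The transition state is early in both members.

Where does the step end? The reaction energy in electronic energy between the separate, relaxed molecules of the two sides at ωB97M-V/def2-TZVP//B3LYP-D3(BJ)/def2-SVP in the gas phase for the methoxy member, -65.8 kcal/mol, is higher than that for the cyanomethyl member, -71.9 kcal/mol.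

And what do you see for the pair of barriers at the geometry's own level? The barrier in electronic energy above the separated molecules at B3LYP-D3(BJ)/def2-SVP in the gas phase for the methoxy member, 1.7 kcal/mol, is higher than that for the cyanomethyl member, -4.5 kcal/mol.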